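`c1ccc([C:3]#[N+:4][S-:1])cc1.CC(=O)OCC[C:7]#[CH:5]`

Two bonds have to be made, C3-C7 and S1-C5, and no bond is drawn as breaking outright: `c1ccc([C:3]#[N+:4][S-:1])cc1.CC(=O)OCC[C:7]#[CH:5]>>CC(=O)OCC[c:7]1[c:3](-c2ccccc2)[n:4][s:1][cH:5]1`. C3 carries the phenyl ring, C7 carries the chain that ends in the acetate ester, and C5 carries the hydrogen. S1 and N4 bear the formal charges of the left side. On the right, C7, C3, N4, S1 and C5 make up a five-membered ring. As drawn, from left to right, this step is a 1,3-dipolar cycloaddition of a nitrile sulfide to an alkyne.

What has to be known before a barrier means anything? Where the structures came from, for a start. The saddle point and the minima on both sides were optimised at B3LYP-D3(BJ)/def2-SVP, and every other level here is a single point on those geometries. What follows is electronic energy at B3LYP-D3(BJ)/def2-SVP in the gas phase, with each barrier counted from the separated molecules, wherever nothing else is named.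

How high is the saddle point, then? The step has a 7.8 kcal/mol barrier in electronic energy above the separated molecules at B3LYP-D3(BJ)/def2-SVP in the gas phase. And what separates the two ends? The calculation finds a reaction energy that comes to -79.4 kcal/mol in electronic energy between the separate, relaxed molecules of the two sides at B3LYP-D3(BJ)/def2-SVP in the gas phase.

A sceptic now asks how much of this belongs to the molecules and how much to the level. What comes out when only the basis set is exchanged? The answer is a 7.9 kcal/mol barrier in electronic energy above the separated molecules at B3LYP-D3(BJ)/6-31G(d)//B3LYP-D3(BJ)/def2-SVP in the gas phase. Beside it stands a reaction energy that comes to -80.1 kcal/mol in electronic energy between the separate, relaxed molecules of the two sides at B3LYP-D3(BJ)/6-31G(d)//B3LYP-D3(BJ)/def2-SVP in the gas phase. With B3LYP-D3(BJ)/def2-SVP as the reference, B3LYP-D3(BJ)/6-31G(d)//B3LYP-D3(BJ)/def2-SVP moves the barrier, counted from the separated molecules, by no more than 0.1 kcal/mol, in electronic energy in the gas phase: the two values count as about the same.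

What remains when that basis set is kept and the dispersion term is left out? This calculation yields an 18.7 kcal/mol barrier in electronic energy above the separated molecules at B3LYP/6-31G(d)//B3LYP-D3(BJ)/def2-SVP in the gas phase. For the two ends it yields a reaction energy that comes to -67.1 kcal/mol in electronic energy between the separate, relaxed molecules of the two sides at B3LYP/6-31G(d)//B3LYP-D3(BJ)/def2-SVP in the gas phase. With B3LYP-D3(BJ)/def2-SVP as the reference, B3LYP/6-31G(d)//B3LYP-D3(BJ)/def2-SVP gives a barrier, counted from the separated molecules, that is 10.9 kcal/mol higher, in electronic energy in the gas phase.

Next question: what does a second functional give on the original basis set? Here the step has a 7.6 kcal/mol barrier in electronic energy above the separated molecules at PBE0-D3(BJ)/def2-SVP//B3LYP-D3(BJ)/def2-SVP in the gas phase. The two ends are separated by a reaction energy that comes to -89.5 kcal/mol in electronic energy between the separate, relaxed molecules of the two sides at PBE0-D3(BJ)/def2-SVP//B3LYP-D3(BJ)/def2-SVP in the gas phase. With B3LYP-D3(BJ)/def2-SVP as the reference, PBE0-D3(BJ)/def2-SVP//B3LYP-D3(BJ)/def2-SVP moves the barrier, counted from the separated molecules, by no more than 0.2 kcal/mol, in electronic energy in the gas phase: the two values count as about the same.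

Two levels remain to be checked, and each differs from the level of the geometries in both functional and basis set. What does the first of them say? It brings an 11.8 kcal/mol barrier in electronic energy above the separated molecules at ωB97M-V/def2-TZVP//B3LYP-D3(BJ)/def2-SVP in the gas phase. Its value for the two ends is a reaction energy that comes to -85.6 kcal/mol in electronic energy between the separate, relaxed molecules of the two sides at ωB97M-V/def2-TZVP//B3LYP-D3(BJ)/def2-SVP in the gas phase. With B3LYP-D3(BJ)/def2-SVP as the reference, ωB97M-V/def2-TZVP//B3LYP-D3(BJ)/def2-SVP gives a barrier, counted from the separated molecules, that is 4.0 kcal/mol higher, in electronic energy in the gas phase.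

And the last one? The saddle point now stands at a 13.3 kcal/mol barrier in electronic energy above the separated molecules at ωB97X-D/6-311+G(d,p)//B3LYP-D3(BJ)/def2-SVP in the gas phase. For the two ends there is a reaction energy that comes to -81.7 kcal/mol in electronic energy between the separate, relaxed molecules of the two sides at ωB97X-D/6-311+G(d,p)//B3LYP-D3(BJ)/def2-SVP in the gas phase. With B3LYP-D3(BJ)/def2-SVP as the reference, ωB97X-D/6-311+G(d,p)//B3LYP-D3(BJ)/def2-SVP gives a barrier, counted from the separated molecules, that is 5.5 kcal/mol higher, in electronic energy in the gas phase.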